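`C[O:2][C:1](C)(C)/[N:4]=[CH:7]/O`

C7-O2 has to form and C1-O2 has to break in the reaction `C[O:2][C:1](C)(C)/[N:4]=[CH:7]/O>>C[O:2][CH:7](O)[N:4]=[C:1](C)C`. What is called its class here: steps of two public data sets, computed anew, whose bonds form, break and change in order between the same elements and in the same pattern as this one's. The reactant, `C[O:2][C:1](C)(C)/[N:4]=[CH:7]/O`, is a neutral open-chain molecule with no formal charges. C1 is a carbon with no hydrogen on it: it carries two methyl groups, the oxygen O2 and the nitrogen N4. O2 is the oxygen of a methoxy group, with its methyl group on one side and C1 on the other. N4 carries no hydrogen and has a single bond to C1 and a double bond to C7. C7 carries one hydrogen and a hydroxyl group, so this end of the molecule is the imidic acid form of a formamide. The step takes the methoxy group off C1 and puts it on C7, across N4, and O2 keeps its methyl group throughout. C7-O2 forms and C1-O2 breaks. C7-N4 drops to a single bond and C1-N4 rises to a double bond. No hydrogen changes place, and the hydroxyl group stays on C7. At the saddle point the reacting atoms C1, O2, C7 and N4 form a ring of four atoms. The product is `C[O:2][CH:7](O)[N:4]=[C:1](C)C`. What is new in it is the methoxy group on C7, which now bears that group, the hydroxyl group, its hydrogen and N4, and the double bond from N4 to C1, which now bears just its two methyl groups and N4, as the carbon of an imine of acetone. Both barriers are electronic energies in the gas phase, counted from the minimum at the reactant end of the path, on geometries from B3LYP-D3(BJ)/def2-SVP. -0.7 kcal/mol: by so much this step's barrier moves from B3LYP/def2-SVP, 53.7 kcal/mol, to B3LYP-D3(BJ)/def2-SVP, 53.0 kcal/mol. Among the 72 steps of its class computed alike the median move is -0.7 kcal/mol; between -1.3 kcal/mol and -0.2 kcal/mol lie eight of ten: this step lies inside that span. What to allow for on a next step of this class computed alike: 0.6 kcal/mol around the barrier at B3LYP/def2-SVP with the class's median added, as in eight of ten or more of these steps. For this step the sum is 53.0 kcal/mol and the barrier at B3LYP-D3(BJ)/def2-SVP 53.0 kcal/mol: 0.0 kcal/mol apart, within the allowance; without the median added the miss is 0.7 kcal/mol; this step is itself among the 72 steps counted.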